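In `COC(=O)C[C:2]#[N+:5][S-:3].C[C:9](C)=[N:4]CC#N>>COC(=O)C[C:2]1=[N:5][S:3][N:4](CC#N)[C:9]1(C)C` the bonds to be made are C2-C9 and S3-N4. The step drawn here, read from left to right, is a 1,3-dipolar cycloaddition of a nitrile sulfide to an imine. This way round is one of two ways in which these two partners could add; calculation alone does not settle which way such partners take in an experiment. No bond is lost outright: C2-N5 is drawn triple on the left side and double on the right, and C9-N4 drops to a single bond. The nitrile sulfide `COC(=O)C[C:2]#[N+:5][S-:3]` is an open chain of three atoms. C2 is triple-bonded to N5, which bears a formal positive charge, and N5 is bonded to S3, which bears a formal negative charge and carries no other substituent. At its other side C2 carries a methylene group, and that methylene carries a methyl ester group. The imine `C[C:9](C)=[N:4]CC#N` has its double bond between C9 and N4. C9 carries two methyl groups, and N4 carries a cyanomethyl group, a methylene joined to a cyano group. The product `COC(=O)C[C:2]1=[N:5][S:3][N:4](CC#N)[C:9]1(C)C` is a single molecule with no formal charges, built on a five-membered ring of two carbons, two nitrogens and one sulfur. The nitrile sulfide supplies C2, N5 and S3 to that ring, and the imine supplies C9 and N4. In the product C9 has four single bonds, to its two methyl groups, to N4 and to C2. N4 has three single bonds, to S3, to C9 and to the methylene of the cyanomethyl group. S3, a chain end on the left side, is bonded to two nitrogens on the right.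

Reaction energies are differences between the separate, relaxed molecules of the two sides; electronic energies in the gas phase are used throughout; the two levels differ in how the energy is computed, not in the structures: the geometries are those of B3LYP-D3(BJ)/def2-SVP. From B3LYP-D3(BJ)/def2-SVP to ωB97M-V/def2-TZVP this step's reaction energy goes from -31.1 kcal/mol to -38.3 kcal/mol, a shift of -7.2 kcal/mol. Over 71 counted steps of this class, the median shift is -5.4 kcal/mol and eight of ten fall between -6.6 kcal/mol and -4.4 kcal/mol; not among those counted, this step lies under that span. For a further step in this class, take 5.4 kcal/mol off its reaction energy at B3LYP-D3(BJ)/def2-SVP to estimate the one at ωB97M-V/def2-TZVP; 1.2 kcal/mol is the margin, as far as that span reaches from the median; that margin is on the change of level alone. Applied to this step, the rule turns -31.1 kcal/mol into -36.5 kcal/mol (less 5.4 kcal/mol); at ωB97M-V/def2-TZVP the calculation gives -38.3 kcal/mol; the difference, 1.8 kcal/mol, is outside the margin; without the median shift the two values lie 7.2 kcal/mol apart.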